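In `FC(F)c1cc[c:6]([N:4]=[N+:1]=[N-:7])[n:8]c1>>FC(F)c1cc[c:6]2[n:4][n:1][n:7][n:8]2c1`, the bond to be made is N8-N7, and every bond of the reactant stays in place in the product. The step drawn here, read from left to right, is an azide-tetrazole ring closure.

The reactant is a pyridine ring with two substituents. Its ring nitrogen is N8, which bears no substituent and has two ring neighbours: C6 and a ring carbon that carries hydrogen. C6 bears the azide group, a chain of three nitrogen atoms attached to the ring through N4. N1 stands at the centre of this chain and N7 at its end. The chain is drawn with two double bonds, with a formal positive charge on N1 and a formal negative charge on N7. The second substituent, a difluoromethyl group, stands on the ring carbon para to C6, and its atoms lie outside the list of bonds that change. C6 is bonded to both N4 and N8, so the end of the chain, N7, and the ring nitrogen, N8, are four bonds apart along the path through N1, N4 and C6. A bond between them closes a five-membered ring.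

The product has the same atoms as the reactant. New in it is the tetrazole ring of C6, N4, N1, N7 and N8, fused to the pyridine ring, with which it shares C6 and N8. N8 now bears three ring bonds, the new one being to N7, and C6-N4 gains double-bond character. N1-N7 now lies inside the new ring, and the drawn product carries no formal charges.

Both barriers are electronic energies in the gas phase, counted from the reactant at its lowest located minimum, on geometries from B3LYP-D3(BJ)/def2-SVP. 21.0 kcal/mol at B3LYP-D3(BJ)/def2-SVP, 19.8 kcal/mol at ωB97M-V/def2-TZVP: this step's barrier moves by -1.2 kcal/mol between the two. In its class, 355 steps computed alike, the same change comes to -0.4 kcal/mol in the median and to between -1.0 kcal/mol and +0.8 kcal/mol in eight of ten: this step lies under the lower end of that span. Between B3LYP-D3(BJ)/def2-SVP and ωB97M-V/def2-TZVP the class's median move is small, -0.4 kcal/mol: on a next step of this class computed alike it is the allowance that counts: 1.2 kcal/mol around the barrier at B3LYP-D3(BJ)/def2-SVP with the median added, as in eight of ten or more of these steps. Held against this step: the sum, 20.6 kcal/mol, lies 0.8 kcal/mol from the barrier at ωB97M-V/def2-TZVP, 19.8 kcal/mol: inside the allowance.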